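Start with the drawing: `O=[N+]([O-])c1cccc([C@H:1]([O:3][CH:6]=[CH2:9])[CH:5]=[CH2:7])c1>>O=[N+]([O-])c1cccc(/[CH:1]=[CH:5]/[CH2:7][CH2:9][CH:6]=[O:3])c1`. What sits on the reacting atoms? C1 carries a hydrogen, O3, the vinyl carbon C5 and a benzene ring with a nitro group in the meta position. O3 links C1 to C6, and C6 carries the methylene end C9. C7 is the methylene end on C5.

The step drawn here, read from left to right, is a Claisen-type [3,3]-sigmatropic rearrangement of an allyl vinyl or allyl aryl ether, sulfide or amine.

What has to change? C9-C7 forms and O3-C1 breaks. C6-O3 rises to a double bond, and so does C1-C5. C9-C6 drops to a single bond, and so does C5-C7. At the saddle point the reacting atoms form a ring of six atoms, in a boat shape.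

How high should the climb be? The forecaster reasoned that C1 would take on positive character with the stretching of its bond to O3. It expected the aryl ring to spread that character and so lower the barrier, and it thought the nitro group would blunt some of that help. It judged that the unsubstituted end C9 would offer little resistance to the new bond. The forecaster expected a boat to lie above a chair, and it reasoned that its estimate should go up for that.

And the far end of the path? The forecaster reasoned that a carbon-oxygen pi bond in place of a carbon-carbon pi bond should make the step clearly downhill. It expected an alkene conjugated with the aryl ring and a trans geometry to take the step further down than an unsubstituted case.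

Now, which number do you call the barrier? One saddle point can carry several numbers, all correct. For what comes next, the level is ωB97M-V/def2-TZVP//B3LYP-D3(BJ)/def2-SVP in the gas phase, the energies are given in electronic energy and a barrier is counted from the reactant at its lowest located minimum, unless something else is named. The saddle point stands at a 35.3 kcal/mol barrier above the reactant at its lowest located minimum, in electronic energy at ωB97M-V/def2-TZVP//B3LYP-D3(BJ)/def2-SVP in the gas phase. The blind forecast of 29.0 kcal/mol for the barrier in electronic energy above the reactant at its lowest located minimum at ωB97M-V/def2-TZVP//B3LYP-D3(BJ)/def2-SVP in the gas phase turned out 6.3 kcal/mol too low.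

Let us walk through the kinds of energy. Next comes a 33.6 kcal/mol barrier above the reactant at its lowest located minimum, in electronic energy with zero-point energy at ωB97M-V/def2-TZVP//B3LYP-D3(BJ)/def2-SVP in the gas phase.

The enthalpy of activation is the heat content of the saddle point minus that of the reactant, with zero-point and thermal energy counted in. Here that is a 33.5 kcal/mol barrier above the reactant at its lowest located minimum, in enthalpy at ωB97M-V/def2-TZVP//B3LYP-D3(BJ)/def2-SVP in the gas phase.

Free energy brings a 33.9 kcal/mol barrier above the reactant at its lowest located minimum, in free energy (harmonic, 1 atm) at ωB97M-V/def2-TZVP//B3LYP-D3(BJ)/def2-SVP in the gas phase. What about the low modes? Their treatment gives a 33.9 kcal/mol barrier above the reactant at its lowest located minimum, in free energy (low modes after Grimme, 1 atm) at ωB97M-V/def2-TZVP//B3LYP-D3(BJ)/def2-SVP in the gas phase. And the standard state? You read a 33.9 kcal/mol barrier above the reactant at its lowest located minimum, in free energy (harmonic, 1 M) at ωB97M-V/def2-TZVP//B3LYP-D3(BJ)/def2-SVP in the gas phase, and with both changes at once, a 33.9 kcal/mol barrier above the reactant at its lowest located minimum, in free energy (low modes after Grimme, 1 M) at ωB97M-V/def2-TZVP//B3LYP-D3(BJ)/def2-SVP in the gas phase.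

From where do you count? All of those start from the reactant at its lowest located minimum. The minimum at the reactant end of the path is a starting point of its own, and from there you have a 34.3 kcal/mol barrier above the minimum at the reactant end of the path, in electronic energy at ωB97M-V/def2-TZVP//B3LYP-D3(BJ)/def2-SVP in the gas phase.

Where does the step lead? The step has a -20.1 kcal/mol reaction energy between the minima at the two ends of the path, in electronic energy at ωB97M-V/def2-TZVP//B3LYP-D3(BJ)/def2-SVP in the gas phase. The calculation also shows a -21.4 kcal/mol reaction energy between the minima at the two ends of the path, in electronic energy at B3LYP-D3(BJ)/def2-SVP in the gas phase. Its last figure is a -19.7 kcal/mol reaction energy between the reactant and the product, each at its lowest located minimum, in electronic energy at ωB97M-V/def2-TZVP//B3LYP-D3(BJ)/def2-SVP in the gas phase. The blind forecast of -24.0 kcal/mol for the reaction energy in electronic energy between the reactant and the product, each at its lowest located minimum at ωB97M-V/def2-TZVP//B3LYP-D3(BJ)/def2-SVP in the gas phase turned out 4.3 kcal/mol too low.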